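`OC[C:6]([O:8][CH2:1][CH:3]=[CH2:7])=[CH2:2]>>OC[C:6](=[O:8])[CH2:2][CH2:7][CH:3]=[CH2:1]`

`Cc1ccc([C:6]([O:8][CH2:1][CH:3]=[CH2:7])=[CH2:2])cc1>>Cc1ccc([C:6](=[O:8])[CH2:2][CH2:7][CH:3]=[CH2:1])cc1`

One class holds both reactions shown: taken from left to right as drawn, either one is a Claisen-type [3,3]-sigmatropic rearrangement of an allyl vinyl or allyl aryl ether, sulfide or amine.

The one change between the two reactions is a single group: a hydroxymethyl group in the hydroxymethyl member, a 4-methylphenyl group in the 4-methylphenyl member. On the left-hand side of each reaction I read an allyl vinyl ether, with O8 joining the vinyl carbon C6 to the allyl carbon C1. C2 is the methylene end of the vinyl unit, and C7 is the methylene end of the allyl unit. On the right-hand side of each stands a ketone with C6 as its carbonyl carbon, and the chain on that carbon ends in a terminal alkene with C1 as its methylene end. The bond changes are the same for both members. The right-hand side has a new C2-C7 bond, and the O8-C1 bond is gone. C6-O8 rises to a double bond, C1-C3 rises to a double bond, C2-C6 drops to a single bond and C3-C7 drops to a single bond. The changed group is bonded directly to C6 on both sides, so it sits on an atom whose bonds change: the vinyl carbon bearing O8 on the left, the carbonyl carbon on the right.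

Only the kind of energy changes; level and medium stay B3LYP-D3(BJ)/def2-SVP and the gas phase; a difference of 1.0 kcal/mol or less is too close to call; above that, the lower reaction energy is the more negative or less positive one; one definition serves both members: right-hand side less left-hand side, taken between the reactant and the product, each at its lowest located minimum; neither kind of energy has structures of its own: structures and harmonic frequencies are those of B3LYP-D3(BJ)/def2-SVP; free energy is meant at 298.15 K, with each molecule as an ideal gas at 1 atm.

The hydroxymethyl member has a reaction energy of -22.6 kcal/mol in electronic energy, the 4-methylphenyl member one of -20.8 kcal/mol: the hydroxymethyl member is lower in reaction energy by 1.8 kcal/mol.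

The reaction energies in free energy are -23.4 kcal/mol (the hydroxymethyl member) and -20.5 kcal/mol (the 4-methylphenyl member); the two differ by 2.9 kcal/mol, with the hydroxymethyl member the lower.

Subtracting the hydroxymethyl member's reaction energy from the 4-methylphenyl member's gives the energy of a formal exchange: the 4-methylphenyl member's reaction forwards, the hydroxymethyl member's backwards.

From electronic energy to free energy, -0.8 kcal/mol is the shift of the hydroxymethyl member's reaction energy and +0.3 kcal/mol that of the 4-methylphenyl member's; with its sign, the difference is +1.8 kcal/mol before and +2.9 kcal/mol after the change, 1.1 kcal/mol apart.

Within the class (1,477 counted pairs from 1,515 reactions), a pair's difference changes by a median of 0.6 kcal/mol, against 0.7 kcal/mol for a reaction energy alone, both as sizes; in eight pairs out of ten the change is 1.2 kcal/mol or less; 1,083 pairs can be ranked in electronic energy, and in free energy the ranking is unchanged in 939, reversed in none and lost, as too close, in 144; this pair is part of that count.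

If a further pair from the class is to be judged, carry the difference in electronic energy over unchanged; eight times out of ten the difference in free energy lies within 1.2 kcal/mol of that; of the 1,083 ranked pairs the ranking survives in 939; the 0.6 kcal/mol of a difference compares with 0.7 kcal/mol for a reaction energy on its own: larger, though not double; the accuracy of the harmonic treatment is not what these counts test.

The rule, applied to this pair, misses by 1.1 kcal/mol, within the 1.2 kcal/mol allowed; the hydroxymethyl member stays the lower member, in electronic energy and in free energy.

How often such an estimate holds was counted on some computed cases of the class; for further cases it may hold less often.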